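How long are the forming carbon-oxygen bond and the breaking carbon-bromine bond at the transition state of the step below, and how high is its barrier? The step is drawn as `c1ccccc1-c1cc[nH]c([c:9]1[O-:3])=O.c1c(ccc(c1)F)[CH2:8][Br:1]>>O=c1[nH]ccc([c:9]1[O:3][CH2:8]c1ccc(F)cc1)-c1ccccc1.[Br-:1]`. The change drawn is a substitution of halide by an aryloxide.

Read from the drawing, one bond forms, O3-C8, and one breaks, C8-Br1. The substrate is built on a six-membered ring with one nitrogen atom, and that ring carries a carbonyl group and a phenyl group. O3 bears the formal negative charge and stands on C9. C9 lies between the ring carbon of the carbonyl group and the ring carbon that bears the phenyl group. In the fluorobenzyl bromide, C8 is a methylene carbon bonded to Br1 and to a benzene ring that bears fluorine para to C8. In the product, O3 is bonded to both C9 and C8, and Br1 is a bromide anion.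

Several matters are open from the drawing alone. How far apart are O3 and C8 at the transition state, and how far is Br1 from C8? What angle do these three atoms make? How do the bond orders of the two changing bonds stand? Which partner gives up charge?

The optimised structures give C8-Br1 of length 1.99 Å at the path's start. Next comes O3-C8 at 2.06 Å and C8-Br1 at 2.49 Å in the transition state, and then an O3-C8 distance of 1.45 Å at the product end of the path. The three atoms stand with O3-C8-Br1 at 166° in the transition structure.

Turning to the state of the bonds, Wiberg bond orders and charges were taken from GFN2-xTB. The saddle point has a bond order of 0.27 for O3-C8 at the saddle and a bond order of 0.47 for C8-Br1. The bond that joins O3 to the ring shows a bond order of 1.37 for C9-O3.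

Which way does charge move between the partners? The substrate has given up charge at the transition state, and the fluorobenzyl bromide has taken up charge at the saddle point.

The height of the step is the remaining question. The source of the energies and geometries is a neural network potential, OrbMol v2. Counting starts at the partners' complex, with gas-phase electronic energy, unless said otherwise. The calculation gives the step a 13.5 kcal/mol barrier. The path was traced from a single starting conformer. The potential was trained to match ωB97M-V/def2-TZVPD.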